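The cation on the left of `CC[C:4]([C+](Cl)[CH:2]=[CH2:5])=[CH2:9]>>CC[C:4]1=C(Cl)[CH+:2][CH2:5][CH2:9]1` carries its formal charge on a carbon that also bears chlorine. That carbon has two carbon neighbours: C2, the inner carbon of a vinyl group that ends in the methylene C5, and C4, which carries an ethyl group and the methylene C9. The two methylene ends, C5 and C9, each hold two hydrogens. The ethyl group stands on C4, next to C9, and the chlorine stands on the carbon between C2 and C4.

The product on the right holds a five-membered ring. C5-C9 forms. C5-C2 drops to a single bond, and C4-C9 drops to a single bond. The formal charge stands on C2 in the product, and a double bond joins C4 to the carbon bearing chlorine.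

As drawn, from left to right, this step is a 4 pi electrocyclic ring closure of a pentadienyl cation.

How high is the barrier of this step? What number stands for it, and how does that number move with the kind of energy, with the level of theory and with the surroundings?

The level is ωB97M-V/def2-TZVP//B3LYP-D3(BJ)/def2-SVP in the gas phase and the energies are given in electronic energy, unless something else is named; a barrier is counted from the reactant at its lowest located minimum. The calculation finds a barrier in electronic energy above the reactant at its lowest located minimum at ωB97M-V/def2-TZVP//B3LYP-D3(BJ)/def2-SVP in the gas phase that comes to 6.2 kcal/mol.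

Zero-point energy is the vibrational energy that a molecule keeps even in its lowest vibrational state. With this term included, the step has a barrier in electronic energy with zero-point energy above the reactant at its lowest located minimum at ωB97M-V/def2-TZVP//B3LYP-D3(BJ)/def2-SVP in the gas phase that comes to 5.6 kcal/mol. Enthalpy brings a barrier in enthalpy above the reactant at its lowest located minimum at ωB97M-V/def2-TZVP//B3LYP-D3(BJ)/def2-SVP in the gas phase that comes to 5.0 kcal/mol. The next kind is free energy, with a barrier in free energy (harmonic, 1 atm) above the reactant at its lowest located minimum at ωB97M-V/def2-TZVP//B3LYP-D3(BJ)/def2-SVP in the gas phase that comes to 6.4 kcal/mol. A separate treatment of the low modes brings a barrier in free energy (low modes after Grimme, 1 atm) above the reactant at its lowest located minimum at ωB97M-V/def2-TZVP//B3LYP-D3(BJ)/def2-SVP in the gas phase that comes to 6.1 kcal/mol. Changing the standard state gives a barrier in free energy (harmonic, 1 M) above the reactant at its lowest located minimum at ωB97M-V/def2-TZVP//B3LYP-D3(BJ)/def2-SVP in the gas phase that comes to 6.4 kcal/mol. With both changes in place, the step has a barrier in free energy (low modes after Grimme, 1 M) above the reactant at its lowest located minimum at ωB97M-V/def2-TZVP//B3LYP-D3(BJ)/def2-SVP in the gas phase that comes to 6.1 kcal/mol.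

The same structures can also be taken to other levels of theory. On the geometries optimised at B3LYP-D3(BJ)/def2-SVP, the saddle point's and those of the minima on both sides, the barrier in electronic energy above the reactant at its lowest located minimum in the gas phase comes to 8.2 kcal/mol at B3LYP-D3(BJ)/def2-SVP, 7.9 kcal/mol at B3LYP/6-31G(d), 7.0 kcal/mol at M06-2X/6-311+G(d,p), 7.2 kcal/mol at M06-2X/def2-TZVP and 6.2 kcal/mol at ωB97M-V/def2-TZVP. Each of these can be set against the level of the geometries. In electronic energy in the gas phase, the change from B3LYP-D3(BJ)/def2-SVP to B3LYP/6-31G(d)//B3LYP-D3(BJ)/def2-SVP moves the barrier, counted from the reactant at its lowest located minimum, by 0.3 kcal/mol, which counts as about the same. In a further comparison, in electronic energy in the gas phase, the change from B3LYP-D3(BJ)/def2-SVP to M06-2X/6-311+G(d,p)//B3LYP-D3(BJ)/def2-SVP lowers the barrier, counted from the reactant at its lowest located minimum, by 1.2 kcal/mol.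

The surroundings enter last. Going from the gas phase to a conductor-like polarizable continuum model of toluene at B3LYP-D3(BJ)/def2-SVP, in electronic energy, lowers the barrier, counted from the reactant at its lowest located minimum, by 1.4 kcal/mol. Likewise, going from the gas phase to the SMD (solvation model based on density) continuum model of toluene at B3LYP-D3(BJ)/def2-SVP, in electronic energy, lowers the barrier, counted from the reactant at its lowest located minimum, by 2.2 kcal/mol. For a second solvent, going from the gas phase to a conductor-like polarizable continuum model of acetonitrile at B3LYP-D3(BJ)/def2-SVP, in electronic energy, lowers the barrier, counted from the reactant at its lowest located minimum, by 2.6 kcal/mol. Again, going from the gas phase to the SMD (solvation model based on density) continuum model of acetonitrile at B3LYP-D3(BJ)/def2-SVP, in electronic energy, lowers the barrier, counted from the reactant at its lowest located minimum, by 4.1 kcal/mol.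

The path has a -28.3 kcal/mol reaction energy in electronic energy between the minima at the two ends of the path at ωB97M-V/def2-TZVP//B3LYP-D3(BJ)/def2-SVP in the gas phase. The level of the geometries gives a -24.9 kcal/mol reaction energy in electronic energy between the minima at the two ends of the path at B3LYP-D3(BJ)/def2-SVP in the gas phase.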